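`Fc1ccccc1[C@@H:8]([CH3:9])[O:2][CH:3]=[O:1]>>Fc1ccccc1[CH:8]=[CH2:9].[O:2]=[CH:3][OH:1]`

`c1ccc([C@@H:8]([CH3:9])[O:2][CH:3]=[O:1])nc1>>c1ccc([CH:8]=[CH2:9])nc1.[O:2]=[CH:3][OH:1]`

Each of the two reactions drawn here, read from left to right, is an ester pyrolysis (syn elimination of an acid from a carboxylic or carbonic ester).

The single change between the two structures is the ring on C8. The 2-fluorophenyl member carries a benzene ring there, with fluorine on the ring carbon next to the one bonded to C8. The 2-pyridyl member carries a pyridine ring, with the ring nitrogen next to the carbon bonded to C8. Each molecule is a formate ester of a secondary alcohol: O2 links C8 to the formyl carbon C3, C3 bears the doubly bonded O1, and C8 bears one hydrogen and the methyl carbon C9, which holds H9. In both reactions the new bond H9-O1 forms, while H9-C9 and C8-O2 break. C8-C9 rises to a double bond, O2-C3 rises to a double bond, and C3-O1 drops to a single bond. The varied ring is bonded directly to C8, a reacting atom that loses its bond to O2. The products are formic acid, common to both members and made up of O1, C3, O2 and H9, and a ring bearing a vinyl group formed by C8 and C9: a fluorine-bearing styrene from the 2-fluorophenyl member, a vinylpyridine from the 2-pyridyl member.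

Gaps of 1.0 kcal/mol or less are left uncalled; either member's barrier starts from the reactant at its lowest located minimum; each structure is the one optimised in the gas phase, with the solvent model added by a single-point calculation; the kind of energy and the level stay the same throughout: electronic energy, at B3LYP-D3(BJ)/def2-SVP.

For the 2-fluorophenyl member the barrier in the gas phase is 43.5 kcal/mol, for the 2-pyridyl member it is 44.2 kcal/mol; at 0.7 kcal/mol apart the two are too close to call.

The 2-fluorophenyl member comes to a barrier of 40.8 kcal/mol in a conductor-like polarizable continuum model of acetonitrile, the 2-pyridyl member to one of 42.2 kcal/mol; the gap is 1.4 kcal/mol, and the lower barrier is the 2-fluorophenyl member's.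

The barriers move by -2.7 kcal/mol for the 2-fluorophenyl member and by -2.0 kcal/mol for the 2-pyridyl member between the gas phase and the conductor-like model of acetonitrile; the gap, the 2-pyridyl member's barrier less the 2-fluorophenyl member's, goes from +0.7 kcal/mol to +1.4 kcal/mol: a move of 0.7 kcal/mol.

Taking the counted pairs of the class together, 204 pairs of 220 reactions, a single barrier moves by a median of 0.6 kcal/mol, the gap of a pair by a median of 0.6 kcal/mol, signs left aside; eight of ten gaps stay within 1.4 kcal/mol; of the 146 pairs with a called gap in the gas phase the order is the same in the conductor-like model of acetonitrile for 140, the other way round for none and too close to call for 6; the class's count takes in this pair too.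

When a further pair of the class is taken up, what the gap is in the gas phase serves as the estimate in the conductor-like model of acetonitrile, and eight of ten stay within 1.4 kcal/mol of that; the barriers themselves move no further in this class: 0.6 kcal/mol in the median against 0.6 kcal/mol; what is counted is what the change of medium does to a pair's gap, not the error of the continuum model.

Here the gap moves by 0.7 kcal/mol, which is within the allowance of 1.4 kcal/mol; too close to call in the gas phase, the pair's order is called in the conductor-like model of acetonitrile: the 2-fluorophenyl member has the lower barrier.

How often such an estimate holds was counted on some computed cases of the class; for further cases it may hold less often.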